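I start with what the forecaster could see: the structures, the bonds that change, the level, the medium and what was asked. It could see no number of the calculation. I will take the same road and read the drawing before anything else.

The step as drawn is `CS(=O)(=O)[N:9]=[N+:1]=[N-:4].C[C:2]#[C:8]c1ccoc1>>CS(=O)(=O)[n:9]1[n:1][n:4][c:2](C)[c:8]1-c1ccoc1`.

As drawn, from left to right, this step is a 1,3-dipolar cycloaddition of an azide to an alkyne.

Partner A is `CS(=O)(=O)[N:9]=[N+:1]=[N-:4]`, which bears N1, N4 and N9, and partner B is `C[C:2]#[C:8]c1ccoc1`, which bears C2 and C8.

Now I read the atoms. N9 carries the methylsulfonyl group. N1 is the central nitrogen of the azide, and N4 is its terminal nitrogen. C8 carries the furan ring, and C2 carries the methyl group. Two bonds form: N9-C8 and N4-C2. The product holds a five-membered ring of three nitrogens and two carbons.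

Now the forecast. The forecaster reasoned that the sulfonyl group would withdraw strongly from the azide. It reasoned that donation from the alkyne into the azide would then control the reaction. The forecaster thought the furyl ring would push electron density onto C2. N4 should then meet an electron-rich carbon. N9 should meet C8 in a poorer electronic match. The forecaster expected N4-C2 to be clearly shorter than N9-C8 at the transition state. Both forming bonds should still sit in a usual range of length. The forecaster expected only a slight bend in the azide and a slight distortion in the alkyne. The transition state should then be central, neither early nor late. On the barrier, the forecaster mistakenly reasoned that this orientation would be the poorer match for an electron-poor azide, though by its own reading of the alkyne this is the better match, joining the electrophilic N4 to an electron-rich C2. It argued that an internal alkyne would be harder to reach than a terminal one. The barrier should then stand a little above that of a sulfonyl azide with a simple terminal alkyne.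

I turn to the calculation, one question at a time. How many stages does the path have? The path has a single stage.

Where do the two contacts stand at the saddle point? I start with N9-C8. The optimised structure has N9-C8 measuring 2.34 Å at the transition state. The forecast of 2.32 Å for N9-C8 proved 0.02 Å too short, which counts as a hit.

Now the other contact. The same structure has N4-C2 measuring 2.03 Å. The forecast of 2.18 Å for N4-C2 proved 0.15 Å too long, which counts as a hit.

I want a scale for those lengths, so I look at the finished ring. There the calculation has N9-C8 measuring 1.38 Å at the product end of the path and N4-C2 measuring 1.37 Å.

Next I turn from lengths to bonding. One definition comes in here: by bond order is meant the Wiberg bond order in the IAO basis, by charge the IAO charge, at B3LYP-D3(BJ)/def2-SVP. The saddle point has an N9-C8 bond order of 0.20 at the transition state and an N4-C2 bond order of 0.37. Two of the drawn multiple bonds stand at an N1-N4 bond order of 2.08 and a C8-C2 bond order of 2.37. How far have the new bonds come? N9-C8 has made 17% of its change in bond order, and N4-C2 has made 28% of its change in bond order. The two forming bonds have made 23% of their change in bond order on average. The blind forecast that the transition state would be central does not hold: the transition state is early.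

Energy is the last question. One convention comes before any value: the setting, unless another is named: electronic energy, ωB97M-V/def2-TZVP//B3LYP-D3(BJ)/def2-SVP, the gas phase, with a barrier measured from the separated molecules. I begin with what each partner pays at the saddle point. Partner A carries an electronic distortion energy of partner A of 23.8 kcal/mol at B3LYP-D3(BJ)/def2-SVP in the gas phase. Partner B carries an electronic distortion energy of partner B of 10.6 kcal/mol at B3LYP-D3(BJ)/def2-SVP in the gas phase. What do the partners get back from each other? The calculation has an electronic interaction energy of -21.4 kcal/mol between the two distorted partners at the transition state at B3LYP-D3(BJ)/def2-SVP in the gas phase.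

Now the whole step, from one side to the other. It comes with a -63.3 kcal/mol reaction energy at ωB97M-V/def2-TZVP//B3LYP-D3(BJ)/def2-SVP in the gas phase, in electronic energy, between the separate, relaxed molecules of the two sides.

That leaves the climb, and it comes in two versions. One value is a 13.1 kcal/mol barrier at B3LYP-D3(BJ)/def2-SVP in the gas phase, in electronic energy, above the separated molecules. The other value is a 20.9 kcal/mol barrier at ωB97M-V/def2-TZVP//B3LYP-D3(BJ)/def2-SVP in the gas phase, in electronic energy, above the separated molecules. The blind forecast of 26.0 kcal/mol for the barrier in electronic energy above the separated molecules at ωB97M-V/def2-TZVP//B3LYP-D3(BJ)/def2-SVP in the gas phase proved 5.1 kcal/mol too high.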